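Look at the reactant with me: `[H]/N=C([N:4]=C)/[CH:1]=[CH:5]/C`. The forecaster thought at once of a nitrogen lone pair reaching for the far carbon of a conjugated alkene. What do the drawings say must happen? N4 already bears a methylene group, and C5 bears a methyl group. The C5-N4 bond forms, and that closes a four-membered ring in the product `[H]/N=C1\[N+:4](=C)[C@H:5](C)[CH-:1]1`. In the same step C1-C5 drops to a single bond. As drawn, N4 ends with a formal positive charge and C1 with a formal negative one.

How costly should that be? The forecaster reasoned that an imine nitrogen would be a weak nucleophile. It reasoned that the alkene would be a poor acceptor, since the amidine carbon should take up electrons less readily than a carbonyl would. The forecaster pictured the methyl group on C5 as an added obstacle at the very carbon under attack. It thought that a small ring with opposite charges across it, with nothing around to soften them, should lie above the reactant in energy. The forecaster inferred that the transition state should therefore come late on the path, and that the new bond should already be short there. The forecaster concluded that the barrier should be large, since the cost of ring and charges would have to be paid before the top.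

Now to the computed path, and you can begin with its shape: the path has a single stage. The saddle point carries a single imaginary frequency of 509i cm-1. How close have the two atoms come? The optimised saddle point has C5-N4 measuring 1.82 Å at the transition state, against C5-N4 measuring 1.50 Å at the product end of the path. On that distance, the blind forecast of 1.82 Å for C5-N4 at the transition state came out exactly right, which counts as a hit.

Next you want to know how much bonding goes with that distance. A word on conventions: charges are IAO charges and bond orders are Wiberg bond orders in the IAO basis, at B3LYP-D3(BJ)/def2-SVP. The calculation finds a C5-N4 bond order of 0.58 at the transition state and a C1-C5 bond order of 1.24. Counted as progress, C5-N4 stands at 63% of its change in bond order. The charges belong beside these. You start from N4 with a charge of -0.25 e at the reactant end of the path and C5 with a charge of -0.10 e. At the top you meet N4 with a charge of -0.11 e at the transition state and C5 with a charge of 0.04 e. Where on the path does the saddle point stand, then? The blind forecast that the transition state would be late holds: the transition state is late.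

That leaves the energies, and here too a convention: energies are given in electronic energy at ωB97M-V/def2-TZVP//B3LYP-D3(BJ)/def2-SVP in the gas phase, unless something else is named, and a barrier is counted from the minimum at the reactant end of the path. The ring-closed product comes with a 46.7 kcal/mol reaction energy in electronic energy between the minima at the two ends of the path at ωB97M-V/def2-TZVP//B3LYP-D3(BJ)/def2-SVP in the gas phase. How high is the top? The climb comes out as a barrier of 59.4 kcal/mol in electronic energy above the minimum at the reactant end of the path at ωB97M-V/def2-TZVP//B3LYP-D3(BJ)/def2-SVP in the gas phase. For that height, the blind forecast of 40.0 kcal/mol for the barrier in electronic energy above the minimum at the reactant end of the path at ωB97M-V/def2-TZVP//B3LYP-D3(BJ)/def2-SVP in the gas phase came out 19.4 kcal/mol too low.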